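On seeing `N1(C[C@H]2N(C([C:7](=[CH2:2])F)=O)C[C@@H]1C2)C(Oc1cc2c(ncnc2Nc2c(c(Cl)c(cc2)Cl)F)cc1OC)=O.[N:9](C)(C)[CH2:5]>>c12c(Nc3ccc(Cl)c(Cl)c3F)ncnc2cc(c(c1)OC(N1[C@H]2C[C@H](N(C2)C(=O)[C:7]([CH2:2][CH2:5][N:9](C)C)F)C1)=O)OC`, the forecaster pictured the radical carbon C5 attacking C2 at the methylene end of the alkene. It reasoned that the new radical would sit on C7 beside the fluorine and the amide carbonyl.

As drawn, the step is an attack of a carbon radical on the methylene end of an alkene that bears a carbonyl group.

How high should the barrier be? The forecaster reasoned that the nitrogen lone pair would make the attacking radical strongly nucleophilic. It expected the amide carbonyl and the fluorine to make the alkene electron-poor. That polar match should stabilise the transition state, and the forecaster expected the unsubstituted carbon to be easy to attack. The forecaster thought the amide a weaker acceptor than a ketone or ester. It argued that the twisted bicyclic amide might conjugate imperfectly with the alkene, so the activation would not vanish altogether. The two partners should also cling weakly to each other before reaction. The forecaster reasoned that some of this binding would be lost in the approach to C2, and it expected that loss to raise the barrier slightly.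

How long should the forming bond be? The forecaster expected a strongly exothermic reaction, since a carbon-carbon sigma bond would replace a pi bond. It reasoned that the transition state should then be early, with a long forming bond. It expected the polar match to put C2 and C5 somewhat further apart than in additions of simple alkyl radicals.

The origin of energies and geometries is OrbMol v2 (a neural network potential). For all that comes next, the scale is gas-phase electronic energy, from the partners' complex.

How far apart are the two reacting carbons at the transition state? The computation finds a C2-C5 distance of 2.48 Å in the transition state. The forecast of 2.35 Å for C2-C5 was 0.13 Å too short. The optimised product has a C2-C5 length of 1.56 Å at the product end.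

What do the neighbouring bonds show? The alkene bond has C2-C7 of length 1.32 Å at the path's reactant end, a C2-C7 distance of 1.34 Å in the transition structure and a C2-C7 distance of 1.47 Å at the path's end. On the radical partner, the bond from C5 to the nitrogen has N9-C5 of length 1.37 Å at the path's start, an N9-C5 distance of 1.36 Å at the transition state and an N9-C5 distance of 1.44 Å at the end of the path.

Now the energies. The step as a whole shows a -21.4 kcal/mol reaction energy between the minima at either end. The climb to the transition state is a barrier that comes to 3.1 kcal/mol. The blind forecast of 5.0 kcal/mol for the barrier was 1.9 kcal/mol too high. The barrier starts from one conformer and arrangement of the partners, and a lower one may exist. The potential imitates ωB97M-V with def2-TZVPD.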